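The question is which bonds change in `C/[CH:6]=[CH:4]/[CH2:9][SiH2:8]c1ccccc1F>>C[C@H:6]([CH:4]=[CH2:9])[SiH2:8]c1ccccc1F`, how far they have come at the transition state, and how high the barrier stands.

On the left, Si8 carries two hydrogens and a phenyl ring with fluorine on the carbon next to the one bound to silicon, and it is bonded to the methylene carbon C9. C9 is joined to C4, C4 is double-bonded to C6, and C6 bears a methyl group. On the right, Si8 keeps its ring and its two hydrogens but is bonded to C6, which now bears the methyl group, one hydrogen and C4, while C4 is double-bonded to the terminal carbon C9.

The step drawn here, read from left to right, is a 1,3-silyl shift of an allylsilane.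

Si8-C6 forms and Si8-C9 breaks. C4-C6 drops to a single bond, and C9-C4 rises to a double bond.

By bond order is meant the Wiberg bond order in the IAO basis, by charge the IAO charge, at B3LYP-D3(BJ)/def2-SVP. Three questions are open. How long are the two silicon-carbon bonds at the transition state? How far has each come? Does the path run through one stage or two?

The two ends of the path give the scale, with Si8-C9 at 1.90 Å at the reactant end of the path and Si8-C6 at 1.91 Å at the product end of the path. The structure with a single imaginary frequency of 379i cm-1 has 2.30 Å for Si8-C6 and 2.32 Å for Si8-C9 at the transition state. Their bond orders come to a bond order of 0.28 for Si8-C6 and a bond order of 0.27 for Si8-C9. In the carbon chain the calculation places a bond order of 1.28 for C9-C4 and a bond order of 1.29 for C4-C6.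

As for the distance covered, Si8-C6 stands at 30% of its change in bond order, and Si8-C9 stands at 72% of its change in bond order. At the transition state, Si8-C9 is further along than Si8-C6. The two forming and breaking bonds have made 51% of their change in bond order on average at the transition state, and the saddle point is central. Along the path the bonds change in one stage.

How does charge move on Si8 and C6 on the way to the saddle point? The calculation has a charge of 0.79 e on Si8 at the reactant end of the path and a charge of -0.13 e on C6; next comes a charge of 0.88 e on Si8 at the transition state and a charge of -0.26 e on C6.

That leaves the height of the step and where it ends. Barriers are counted from the minimum at the reactant end of the path; unless something else is named they are given in free energy (low modes after Grimme, 1 M), in the gas phase, at PBE0-D3(BJ)/def2-SVP//B3LYP-D3(BJ)/def2-SVP. For this shift the calculation gives a barrier of 47.1 kcal/mol in free energy (low modes after Grimme, 1 M) above the minimum at the reactant end of the path at PBE0-D3(BJ)/def2-SVP//B3LYP-D3(BJ)/def2-SVP in the gas phase. The step closes with a reaction energy in free energy (low modes after Grimme, 1 M) between the minima at the two ends of the path at PBE0-D3(BJ)/def2-SVP//B3LYP-D3(BJ)/def2-SVP in the gas phase that comes to 5.2 kcal/mol.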